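The bonds that have to be broken in `O=[S:7]1(=O)[CH2:4][C:2](Cl)=[CH:6][C@H:8]1c1ccccc1>>O=[S:7]=O.Cl[C:2](=[CH2:4])/[CH:6]=[CH:8]/c1ccccc1` are C4-S7 and C8-S7: both break, S7 departs with its two oxygen atoms as sulfur dioxide, and no bond is drawn as forming between atoms that were apart. The reactant is a cyclic sulfone, its ring made of five atoms, one sulfur and four carbons, with one carbon-carbon double bond in the ring. S7 carries two doubly bonded oxygen atoms and sits between C4 and C8. C4 is a methylene group; its neighbour C2 bears the chlorine atom and is double-bonded to C6, which bears one hydrogen. C8, joined to C6, is a stereogenic centre bearing one hydrogen and a phenyl group. The open-chain product is new in its pair of double bonds: C4-C2 rises to a double bond, with C4 now a methylene end, C6-C8 rises to a double bond, drawn trans, and C2-C6 drops to a single bond. The stereogenic centre at C8 is gone.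

As drawn, this reaction is a cheletropic loss of sulfur dioxide from a 3-sulfolene to a diene; a card (a summary in numbers, counted over reactions of one class) of that class is counted over 36 such reactions that we have computed ourselves; all of them start from a 2-methyl-3-sulfolene with a group at position 3, or a 2-phenyl-3-sulfolene with a group at position 3 or 4; of each the card counts the path that forms the new stereogenic double bond in the (E) form. The level is ωB97M-V/def2-TZVP//B3LYP-D3(BJ)/def2-SVP in the gas phase, the energies are electronic, and a barrier counts from the minimum at the reactant end of the path. On the card the middle eight tenths of the barriers run from 29.6 kcal/mol to 38.4 kcal/mol, around a median of 36.9 kcal/mol. On its own members, one left out at a time, the card's estimate errs by 2.7 kcal/mol on the mean and stays within two kcal/mol for 53% of them. Estimated from the other members alone, this reaction's barrier is 36.9 kcal/mol. Computed for this reaction itself, the barrier is 29.3 kcal/mol. Among the card's barriers this one lies under the lower end of the span that holds eight of ten. The estimate stands 7.6 kcal/mol too high, which is larger than the 2.7 kcal/mol that the card errs by on the mean. The card tells the two breaking bonds by their length: in each of its reactions the shorter one and the longer one; at the saddle point, the shorter breaking bond (C4-S7 here) measures 2.13 Å to 2.29 Å in eight of ten of the card's reactions, 2.22 Å by the card's estimate and 2.13 Å in the calculation; the longer breaking bond (C8-S7 here) measures 2.41 Å to 2.49 Å in eight of ten of the card's reactions, 2.44 Å by the card's estimate and 2.47 Å in the calculation.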